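The reaction as drawn is `CC(=O)O[C@]1(C(C)=O)C(=O)O[C@@H:6](OC(C)=O)[C@H]1C.O=C1c2ccccc2C(=O)[N:3]1[O:1]>>CC(=O)O[C@]1(C(C)=O)C(=O)O[C:6](OC(C)=O)[C@H]1C.O=C1c2ccccc2C(=O)[N:3]1[OH:1]`. In the substrate, C6 carries H6, an acetoxy group and the ring oxygen, and its neighbour in the ring carries a methyl group and one hydrogen. The ring of the substrate has five atoms, one of them oxygen. That ring oxygen is also bonded to a carbonyl carbon, and the remaining ring carbon holds a second acetoxy group and an acetyl group. In the phthalimide oxyl, O1 carries the unpaired electron and is bonded to N3, and N3 is bonded to two carbonyl carbons. Those carbonyl groups belong to a five-membered ring fused to a benzene ring.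

C6-H6 breaks and H6-O1 forms. The reaction is a hydrogen atom transfer to the phthalimide N-oxyl radical. In the product drawn from the substrate, C6 bears no hydrogen and carries the unpaired electron, with its two oxygens in place. How far apart do C6, H6 and O1 stand at the transition state? What becomes of N3-O1, drawn as a single bond on both sides? How high does the barrier lie, and where does the step come out?

For the breaking bond, the computed geometries show C6-H6 of length 1.09 Å at the reactant end and C6-H6 at 1.35 Å at the saddle point. For the forming bond, they show an H6-O1 length of 1.18 Å at the saddle and H6-O1 at 0.98 Å at the path's end. The neighbouring bond to nitrogen comes out with N3-O1 of length 1.25 Å at the path's start, N3-O1 at 1.33 Å at the transition state and N3-O1 at 1.37 Å at the path's end.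

For the energies, barriers are counted from the complex of both partners, as gas-phase electronic energy. OrbMol v2 (a neural network potential) yielded coordinates and energies. The potential approximates ωB97M-V/def2-TZVPD. A small network taught on like steps at the potential's target DFT level adjusted the electronic energies and left the geometries unchanged. The computation yields an activation barrier of 27.2 kcal/mol. The step closes with an energy change of 14.3 kcal/mol, from start to end of the path, the products staying together as one complex. The barrier is counted from one arrangement and conformer of the partners, and a lower one is not ruled out. The electronic energies include no zero-point energy, while a hydrogen moves in this step. Not drawn is a hydrogen bond at the end, from the former H6 to a carbonyl oxygen (three bonds from C6).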